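Here is today's case, up on the board for you: `[N-:5]=[N+:6]=[O:4].C[C:3](C)=[CH:8]C(=O)C(F)(F)F>>C[C:3]1(C)[N:5]=[N:6][O:4][C@H:8]1C(=O)C(F)(F)F`. On seeing these structures the forecaster reasoned, probably mistakenly, that the negatively charged terminal nitrogen N5 would be the nucleophilic end, which in nitrous oxide is usually taken to be the oxygen. As drawn, from left to right, this step is a 1,3-dipolar cycloaddition of nitrous oxide to an alkene. Partner A is `[N-:5]=[N+:6]=[O:4]`, which bears O4, N5 and N6, and partner B is `C[C:3](C)=[CH:8]C(=O)C(F)(F)F`, which bears C3 and C8.

Read the product with me. Two bonds form, O4-C8 and N5-C3, and the atoms C3, N5, N6, O4 and C8 close a ring of five atoms. C3 carries the two methyl groups, and C8 carries the trifluoroacetyl group.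

What would you make of C3? The forecaster reasoned that C3 should be the electrophilic end of the alkene, as the beta-carbon of a conjugated ketone. It expected the approach of N5 to C3 to be the main interaction, and it expected that bond to have come further at the saddle point. And the other end? Having taken N5 for the nucleophilic end, the forecaster judged that the oxygen end should be a poor nucleophile, and it also judged that C8 should be the more electron-rich terminus. It expected the O4-C8 contact to stay long, with that bond forming past the saddle point.

How high should the climb be? The forecaster reasoned that bending partner A should cost energy and that the orbital match should be weak. It thought the trifluoroacetyl group would lower the acceptor orbital of the alkene and let partner A react at all. And the look of the transition state? The forecaster concluded that it should be central between the two ends, with bond making at nitrogen under way and the oxygen bond still beginning.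

Now turn to the calculation. Where do the frontier orbitals stand? In the computed partners, the gap from the HOMO of partner A to the LUMO of partner B at B3LYP-D3(BJ)/def2-SVP, 7.1 eV, and the gap from the HOMO of partner B to the LUMO of partner A at B3LYP-D3(BJ)/def2-SVP, 7.0 eV, are about the same.

On to the energies: here the level is ωB97M-V/def2-TZVP//B3LYP-D3(BJ)/def2-SVP in the gas phase, energies are told in electronic energy and a barrier is measured from the complex of the two partners, save where something else is named. Start with the overall balance, where you find a reaction energy of -2.4 kcal/mol at ωB97M-V/def2-TZVP//B3LYP-D3(BJ)/def2-SVP in the gas phase, in electronic energy, between the minima at the two ends of the path. How high is the climb? The path carries a 36.2 kcal/mol barrier at ωB97M-V/def2-TZVP//B3LYP-D3(BJ)/def2-SVP in the gas phase, in electronic energy, above the complex of the two partners. The blind forecast of 24.0 kcal/mol for the barrier in electronic energy above the complex of the two partners at ωB97M-V/def2-TZVP//B3LYP-D3(BJ)/def2-SVP in the gas phase came out 12.2 kcal/mol too low.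

Next, the geometry, and you need one convention for it: by bond order is meant the Wiberg bond order in the IAO basis, by charge the IAO charge, at B3LYP-D3(BJ)/def2-SVP. In the calculation the reacting atoms form a ring of five atoms at the transition state. Take the nitrogen end. The optimised structure has an N5-C3 distance of 1.87 Å at the transition state. The forecast of 2.05 Å for N5-C3 came out 0.18 Å too long. Then the oxygen end, where the same structure has an O4-C8 distance of 2.09 Å. The forecast of 2.45 Å for O4-C8 came out 0.36 Å too long. For comparison, you can set beside these an N5-C3 distance of 1.48 Å at the product end of the path and an O4-C8 distance of 1.42 Å.

How far have the bonds come? The new contacts show N5-C3 with a bond order of 0.51 at the transition state and O4-C8 with a bond order of 0.33. The bonds inside the partners show O4-N6 with a bond order of 1.40, N5-N6 with a bond order of 2.04 and C8-C3 with a bond order of 1.32. N5-C3 stands at 53% of its change in bond order, and O4-C8 stands at 35% of its change in bond order. The two forming bonds have made 44% of their change in bond order on average, with a synchronicity of 0.79 at the transition state. The blind forecast that the transition state would be central holds: the transition state is central.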